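A: Start at the metal and read what stands around it: `[RhH:4]<-1(<-[C-]#[O+])(<-[P](C(C)(C)C)(C(C)(C)C)C(C)(C)C)(<-[CH2:1]=[CH:3]1[C@]1(C(=O)C=C(C(O)=O)O1)C)<-[C-:2]#[O+]>>[Rh:4](<-[P](C(C)(C)C)(C(C)(C)C)C(C)(C)C)(<-[C-]#[O+])([C@@H:3]([C@@]1(OC(=CC1=O)C(=O)O)C)[CH3:1])<-[C-:2]#[O+]`

B: At the start Rh4 bears tri-tert-butylphosphine and two carbon monoxide ligands. Rh4 also carries the hydrogen H4 and the side-on alkene C1-C3. The inner carbon C3 is bonded to a ring carbon that bears a methyl group, inside a five-membered ring with a ring oxygen, a ketone and a carboxylic acid group.

A: What is the event here?

B: What happens here is a hydride shift from rhodium to the end carbon of a bound alkene. As drawn, C1-H4 forms, and Rh4-H4 and Rh4-C1 break.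

A: And where do the figures come from?

B: OrbMol v2 (a neural network potential) gave the energies and coordinates. One arrangement of the ligands was computed. The earlier and later steps of the cycle were left out.

A: Tell me the blind forecast first.

B: The forecaster had the drawing, the type of step and a note on the start, and no number. It pictured a crowded rhodium hydride whose alkene was held only modestly, as the two carbonyls withdrew density from the metal and the large phosphine pushed the alkene away. Before any hydrogen could move, it reasoned, the alkene had to turn until C1 lay in the plane of Rh4 and H4, at a cost raised by the neighbouring tert-butyl groups. The shift itself looked easy to the forecaster, as the polarised metal-hydrogen bond let the hydrogen travel with little reorganisation, which suggested a moderate total barrier. It saw an alkyl complex with a free site as the product, perhaps helped by a weak contact from a carbon-hydrogen bond, with a hindered secondary carbon on rhodium beside the phosphine. The new carbon-hydrogen bond was set against the lost alkene hold, and relief of crowding partly made up the difference, which led it to a step about level in energy or slightly uphill. It placed the saddle point early to central, with Rh4-H4 only a little stretched and C1-H4 still long.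

A: What did the calculation give for the energies?

B: OrbMol v2 imitates ωB97M-V/def2-TZVPD; a small network trained at that level on like steps corrected its electronic energies. The electronic energies hold no zero-point energy, and a hydrogen moves in this step. Barriers start from the first minimum, as gas-phase electronic energy. The step takes a climb of 16.0 kcal/mol to the saddle point. One starting conformer underlies the barrier. The step ends 1.4 kcal/mol below its start. From the end, the reaction faces a barrier of 17.4 kcal/mol for the way back.

A: And the forecast on those two figures?

B: On the barrier the forecaster gave 13.0 kcal/mol, which is 3.0 kcal/mol too low. The guess of 1.5 kcal/mol for the end minus the start ended up 2.9 kcal/mol too high.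

A: What goes into the climb?

B: At the start the alkene lies across the line from Rh4 to H4, so its turn is part of the climb.

A: What does the saddle point look like?

B: In the reactant form Rh4-H4 is 1.54 Å, at the transition state 1.63 Å. C1-H4 is 1.49 Å at the saddle point and 1.09 Å in the product form. At the saddle point Rh4-C1 measures 2.25 Å, and at the transition state Rh4-C3 is 2.16 Å. The angle Rh4-H4-C1 measures 92° in the transition state. C3-C1 stands at 1.44 Å at the transition state, against 1.39 Å in the reactant form and 1.53 Å in the product form. Rh4-C2 goes from 1.94 Å in the reactant form to 1.97 Å in the transition structure and to 1.86 Å in the product form.

A: How did the forecaster place the moving hydrogen?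

B: On Rh4-H4 in the transition state the forecaster said 1.62 Å, which is 0.01 Å too short. For C1-H4 in the transition state the guess stood at 1.72 Å, 0.23 Å too long.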